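Exam question: trace the step below bond by bond, and state where its transition state lies and how high its barrier is.

In the nitrone `C/[N+:9]([O-:6])=[CH:5]/C1CC1`, C5 carries a hydrogen and a cyclopropane ring and is joined by a double bond to N9. N9 carries a methyl group and O6, with a formal positive charge on N9 and a formal negative charge on O6. In the alkyne `C[C:2]#[C:1]c1ccoc1`, C1 carries a furan ring and C2 carries a methyl group, and these two carbons are joined by a triple bond. The product is `C[N:9]1[O:6][C:2](C)=[C:1](c2ccoc2)[C@@H:5]1C1CC1`. It holds a five-membered ring. That ring runs from N9 through O6, C2, C1 and C5 back to N9, with the methyl group on C2, the furan ring on C1, the cyclopropane ring on C5 and the other methyl group on N9.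

As drawn, from left to right, this step is a 1,3-dipolar cycloaddition of a nitrone to an alkyne.

Two bonds form, C5-C1 and O6-C2. C5-N9 drops to a single bond. C1-C2 is drawn as a triple bond on the left and as a double bond on the right.

Now the path itself. What follows is electronic energy at B3LYP-D3(BJ)/def2-SVP in the gas phase, with each barrier counted from the complex of the two partners, wherever nothing else is named. Bond orders are Wiberg bond orders in the IAO basis. The pairs of atoms to look at are C5 with C1 and O6 with C2. At 4% of the stretch of the path in which the bonds change, the electronic energy at B3LYP-D3(BJ)/def2-SVP in the gas phase is 10.8 kcal/mol above the complex of the two partners, with C5-C1 at 2.68 Å (bond order 0.05), O6-C2 at 2.45 Å (0.07).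

Where does the transition state lie? 42% of the stretch of the path in which the bonds change lies before the transition state. What are the lengths and bond orders of C5-C1 and O6-C2 at that point? At 42% of the stretch of the path in which the bonds change, the electronic energy at B3LYP-D3(BJ)/def2-SVP in the gas phase is 19.4 kcal/mol above the complex of the two partners, with C5-C1 at 2.23 Å (bond order 0.31), O6-C2 at 2.06 Å (0.33). How far have the two forming bonds come there, counted in bond order? The two forming bonds have made 32% of their change in bond order at the transition state, on average: by that measure (under 40% early, over 60% late) it is early; where it lies on the way, in per cent of the stretch, is another measure.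

How high is the barrier? The calculation gives a barrier that comes to 19.4 kcal/mol in electronic energy above the complex of the two partners at B3LYP-D3(BJ)/def2-SVP in the gas phase. Beside it stands a barrier that comes to 21.3 kcal/mol in electronic energy above the complex of the two partners at ωB97M-V/def2-TZVP//B3LYP-D3(BJ)/def2-SVP in the gas phase.

Along the path the bonds change in one stage. Beyond the transition state the same two pairs of atoms stay in view. At 76% of the stretch of the path in which the bonds change, the electronic energy at B3LYP-D3(BJ)/def2-SVP in the gas phase is 0.7 kcal/mol below the complex of the two partners, with C5-C1 at 1.82 Å (bond order 0.77), O6-C2 at 1.68 Å (0.77). From the point at 76% of that stretch the energy has 36.9 kcal/mol yet to fall to the minimum at the product end of the path. The step as a whole has a reaction energy that comes to -37.6 kcal/mol in electronic energy between the minima at the two ends of the path at B3LYP-D3(BJ)/def2-SVP in the gas phase.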